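`C[C:6]([CH3:7])=[C:3](C)[CH-:4][N+:1]#[C:10]C#N>>C[C:6](=[CH2:7])/[C:3](C)=[CH:4]\[N:1]=[CH:10]\C#N`

`C[C:6]([CH3:7])=[C:3](C)[CH-:4][N+:1]#[C:10]c1cccc(Cl)c1>>C[C:6](=[CH2:7])/[C:3](C)=[CH:4]\[N:1]=[CH:10]\c1cccc(Cl)c1`

The two reactions drawn here belong to one class: read from left to right, each is a [1,6] shift of hydrogen from a methyl group, cis to the dipole on the far carbon of the vinyl group, to the nitrile carbon of a C-vinyl nitrile ylide, giving a 2-azatriene.

One group separates these two ylides: the cyano member has a cyano group on C10, and the 3-chlorophenyl member has a 3-chlorophenyl group there. The rest of the two drawings is the same. Each starting molecule is an open chain that carries a pair of formal charges, positive on N1 and negative on C4. N1 is triply bonded to C10 and singly bonded to C4. C4 is attached to C3, which carries a methyl group and is double-bonded to C6. C6 carries two methyl groups, and C7 is the carbon of the one that gives up its hydrogen. In both members H7-C10 forms and H7-C7 breaks. Along the chain, C7-C6 rises to a double bond, C6-C3 drops to a single bond and C3-C4 rises to a double bond. The triple bond of the ylide is drawn as a double bond in the product, and the formal charges are gone. The changed group sits directly on C10, an atom that gains a bond, as H7 ends up there. The chlorine of the 3-chlorophenyl member stands meta to the link between ring and C10, away from the reacting atoms. The product of each member is a neutral open chain with a methylene end at C7, and its C10 carries the former H7 and the changed group.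

The two barriers have the same kind of zero: the reactant at its lowest located minimum; which barrier is the lower is said only for gaps over 1.0 kcal/mol; one set of geometries, from B3LYP-D3(BJ)/def2-SVP, serves both kinds of energy, and the harmonic frequencies come from there too; the level B3LYP-D3(BJ)/def2-SVP and the gas phase apply to every barrier here; a free energy here means 298.15 K and an ideal gas at 1 atm for every molecule.

In electronic energy the barrier is 13.9 kcal/mol for the cyano member and 11.4 kcal/mol for the 3-chlorophenyl member; the 3-chlorophenyl member's is the lower by 2.5 kcal/mol.

In free energy one finds a barrier of 13.5 kcal/mol for the cyano member and of 11.7 kcal/mol for the 3-chlorophenyl member; the gap is 1.8 kcal/mol, and the lower barrier is the 3-chlorophenyl member's.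

With the change of the kind of energy the cyano member's barrier moves by -0.4 kcal/mol and the 3-chlorophenyl member's by +0.3 kcal/mol; the 3-chlorophenyl member's barrier less the cyano member's makes a gap of -2.5 kcal/mol before the change and of -1.8 kcal/mol after, a move of 0.7 kcal/mol.

Taking the counted pairs of the class together, 123 pairs of 113 reactions, the median size of a barrier's move is 0.7 kcal/mol, that of a gap's move 0.3 kcal/mol; 0.8 kcal/mol or less is the move of eight gaps in ten; the order that is called in electronic energy, in 40 pairs, stands in free energy in 30, is turned round in none and is too close to call in 10; this pair is among those counted.

Turning to a further pair of the class, what the gap is in electronic energy serves as the estimate in free energy, and eight of ten stay within 0.8 kcal/mol of that; against a gap's 0.3 kcal/mol, a barrier's own median move is 0.7 kcal/mol: twice as much or more; how true the harmonic treatment is lies outside these numbers.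

The gap of this pair moves by 0.7 kcal/mol, which lies within the 0.8 kcal/mol that covers eight cases of ten; the pair's order holds: the 3-chlorophenyl member has the lower barrier in electronic energy and in free energy.

How often such an estimate holds was counted on some computed cases of the class; for further cases it may hold less often.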